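The ring of atoms in which the bonds change in `C[C:5](=[CH2:3])[C:7](F)=[CH2:2].CCOC[CH:6]=[O:9]>>CCOC[C@H:6]1[CH2:3][C:5](C)=[C:7](F)[CH2:2][O:9]1` has six atoms at the saddle point: C3, C5, C7, C2, O9 and C6. As drawn, from left to right, this step is a hetero-Diels-Alder reaction of a diene with a heterodienophile.

The structures show what has to happen. In the diene, C3 and C2 are the two methylene ends, C5 carries the methyl group and C7 carries the fluorine. In the aldehyde, C6 carries the ethoxymethyl group and O9 is the carbonyl oxygen. C3-C6 forms, and C2-O9 closes the ring. C5-C7 rises to a double bond. C3-C5 drops to a single bond, C7-C2 drops to a single bond and C6-O9 drops to a single bond. In the product, the ring's one double bond joins the carbon with the methyl group to the carbon with the fluorine, and O9 is bonded to C2 and C6.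

The saddle point and the minima on both sides were optimised at B3LYP-D3(BJ)/def2-SVP, and every other level named below is a single point on those geometries. How high is the barrier at the level of the optimisation? What does each single point give, and how far does each number stand from the one at the level of the optimisation? Here the level is B3LYP-D3(BJ)/def2-SVP in the gas phase, energies are told in electronic energy and a barrier is measured from the separated molecules, save where something else is named. The calculation arrives at a barrier of 20.9 kcal/mol above the separated molecules, in electronic energy at B3LYP-D3(BJ)/def2-SVP in the gas phase. A single point on the same structures gives a barrier of 24.9 kcal/mol above the separated molecules, in electronic energy at B3LYP-D3(BJ)/def2-TZVP//B3LYP-D3(BJ)/def2-SVP in the gas phase. A second single point yields a barrier of 27.7 kcal/mol above the separated molecules, in electronic energy at ωB97M-V/def2-TZVP//B3LYP-D3(BJ)/def2-SVP in the gas phase. A third brings a barrier of 28.3 kcal/mol above the separated molecules, in electronic energy at ωB97X-D/def2-TZVP//B3LYP-D3(BJ)/def2-SVP in the gas phase.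

Now the reaction energies, in the same order of levels. The series opens with a reaction energy that comes to -28.6 kcal/mol between the separate, relaxed molecules of the two sides, in electronic energy at B3LYP-D3(BJ)/def2-SVP in the gas phase. Next comes a reaction energy that comes to -20.7 kcal/mol between the separate, relaxed molecules of the two sides, in electronic energy at B3LYP-D3(BJ)/def2-TZVP//B3LYP-D3(BJ)/def2-SVP in the gas phase. Then comes a reaction energy that comes to -27.5 kcal/mol between the separate, relaxed molecules of the two sides, in electronic energy at ωB97M-V/def2-TZVP//B3LYP-D3(BJ)/def2-SVP in the gas phase. The series closes with a reaction energy that comes to -26.5 kcal/mol between the separate, relaxed molecules of the two sides, in electronic energy at ωB97X-D/def2-TZVP//B3LYP-D3(BJ)/def2-SVP in the gas phase.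

What remains is the distance of each barrier from the level of the optimisation. For the first single point, from B3LYP-D3(BJ)/def2-SVP to B3LYP-D3(BJ)/def2-TZVP//B3LYP-D3(BJ)/def2-SVP the barrier, counted from the separated molecules, rises by 4.0 kcal/mol; both barriers are in electronic energy in the gas phase. For the second, from B3LYP-D3(BJ)/def2-SVP to ωB97M-V/def2-TZVP//B3LYP-D3(BJ)/def2-SVP the barrier, counted from the separated molecules, rises by 6.8 kcal/mol; both barriers are in electronic energy in the gas phase. For the third, from B3LYP-D3(BJ)/def2-SVP to ωB97X-D/def2-TZVP//B3LYP-D3(BJ)/def2-SVP the barrier, counted from the separated molecules, rises by 7.4 kcal/mol; both barriers are in electronic energy in the gas phase.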